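At the transition state, which new carbon-carbon bond is the shorter: the one growing from the chain-bearing alkene carbon of the substrate, or the one growing from its ester-bearing alkene carbon?

Here is the step as drawn: `CCCCC/[CH:8]=[CH:3]/C(=O)OC.C1[CH:5]=[CH:2][CH:1]=[CH:9]1.FC(F)(F)c1cc(NC(=S)Nc2cc(C(F)(F)F)cc(C(F)(F)F)c2)cc(C(F)(F)F)c1>>CCCCC[C@H:8]1[C@H:3](C(=O)OC)[C@@H:9]2C[C@H:5]1[CH:2]=[CH:1]2.FC(F)(F)c1cc(NC(=S)Nc2cc(C(F)(F)F)cc(C(F)(F)F)c2)cc(C(F)(F)F)c1`.

The drawing shows a Diels-Alder reaction of an unsaturated carbonyl compound with a thiourea beside it.

Begin with the substrate. Its alkene is C8-C3, where C8 carries a straight five-carbon chain and C3 carries the methyl ester group. The cyclopentadiene is a five-membered ring with one methylene carbon. That carbon links C5 and C9, the outer carbons of the diene, which runs C5, C2, C1, C9. The diaryl thiourea has two nitrogens, each bearing an aryl ring with two trifluoromethyl groups, and it appears unchanged on both sides of the arrow.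

Now compare the two sides of the drawing. C8-C5 forms and C3-C9 forms. C8-C3 becomes a single bond. C5-C2 drops to a single bond, C1-C9 turns into a single bond, and C2-C1 rises to a double bond.

That leaves the open questions. How long are the new bonds at the saddle point? How much double-bond character do the old bonds show there? How high is the barrier, and where does the product lie? The origin of the energies and geometries is the neural network potential OrbMol v2. The potential aims to copy ωB97M-V with def2-TZVPD. A small network trained on similar steps at the potential's target DFT level corrected geometries and energies alike.

Take the distances. C3-C9 at the saddle point, 2.38 Å, is longer than C8-C5, 2.06 Å. Set beside that are C8-C5 measuring 1.56 Å at the path's end and C3-C9 measuring 1.58 Å at the path's end.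

GFN2-xTB provided the Wiberg bond orders.

The forming bonds show C8-C5 with a bond order of 0.41 in the transition state and C3-C9 with a bond order of 0.23. The alkene of the substrate shows C8-C3 with a bond order of 1.41. Around the diene, the same structure has C5-C2 with a bond order of 1.40, C2-C1 with a bond order of 1.40 and C1-C9 with a bond order of 1.51.

Next comes the question of height. Numbers mean gas-phase electronic energy, measured from the minimum on the reactant side; in that minimum the molecules lie together as one complex.

The step has a barrier that comes to 17.8 kcal/mol. The start is one located arrangement of the partners, in one conformer, which need not be the lowest.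

And where does the product lie? The step closes with a -23.4 kcal/mol reaction energy, from one end of the path to the other, where the products stay together as one complex. The drawing leaves out a hydrogen bond from a hydrogen on nitrogen of the diaryl thiourea to a carbonyl oxygen, present at all three points. The carbonyl group on the alkene lies away from the diene (exo), and the other approach is not told here.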